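The bonds to be made and broken are read from the reaction `COc1ccc([C:8]2=[CH:3][C@H:4](C)[O:6]2)cc1>>COc1ccc([C:8](/[CH:3]=[CH:4]/C)=[O:6])cc1`. The step drawn here, read from left to right, is a four-electron ring opening of a 2H-oxete. The reactant is a four-membered ring of O6, C8, C3 and C4, with a double bond between C8 and C3. C8 is bonded to O6 and bears a para-methoxyphenyl group, and C3 carries one hydrogen. C4, the atom at the other end of the ring oxygen, carries one hydrogen and a methyl group and is a stereocentre as drawn. The product is an open-chain enone, an aryl ketone with a carbon-carbon double bond beside its carbonyl group. O6-C4 breaks, and no pair of atoms that is unbonded in the reactant is bonded in the product. O6-C8 rises to a double bond and is the carbonyl group of the ketone. C8-C3 drops to a single bond. C3-C4 rises to a double bond, across which the methyl group on C4 stands trans to C8. In the product C4 is a stereocentre no longer. Every barrier is taken from the reactant at its lowest located minimum; the barriers told here are electronic energies, all at B3LYP-D3(BJ)/def2-SVP; a solvent model enters by single points alone, on the geometries optimised in the gas phase. This step's barrier is 21.0 kcal/mol in a conductor-like polarizable continuum model of acetonitrile and 21.4 kcal/mol in the SMD (solvation model based on density) continuum model of acetonitrile; that makes a shift of +0.4 kcal/mol. In the class as counted, 318 steps, the same change of model shifts the barrier by +0.3 kcal/mol in the median, and by +0.1 kcal/mol to +0.5 kcal/mol in eight of ten; this step belongs to those counted and lies within that span. If a further step of this class is in question, add 0.3 kcal/mol to the value in the conductor-like model of acetonitrile, and the result estimates that step's barrier in the SMD model of acetonitrile; that estimate has a margin of 0.2 kcal/mol (so far does the span reach from its median); the margin is on the shift alone, not on how true either model is; more than half of the median shift is margin here (0.2 kcal/mol of 0.3 kcal/mol): the direction carries to a further step, the size much less so. Carried out on this step, the rule gives 21.0 kcal/mol plus 0.3 kcal/mol, that is 21.3 kcal/mol; the calculation in the SMD model of acetonitrile gives 21.4 kcal/mol; the gap, 0.1 kcal/mol, lies inside the margin; the barrier in the conductor-like model of acetonitrile, left as it is, lies 0.4 kcal/mol from the value computed in the SMD model of acetonitrile.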